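`F[C:2]F.C[C:5](C)=[CH:7]F>>C[C:5]1(C)[C:2](F)(F)[C@H:7]1F`

`F[C:2]F.C[C:5](C)=[CH:7]c1ccoc1>>C[C:5]1(C)[C:2](F)(F)[C@H:7]1c1ccoc1`

The two reactions shown share their class: either one, taken from left to right as drawn, is an addition of a singlet carbene to an alkene (cyclopropanation).

The fluoro member and the 3-furyl member have the same carbene on the left-hand side, its carbon C2 bearing two fluorine atoms, and beside it an alkene with a double bond between C5 and C7. In that alkene C5 carries two methyl groups, and C7 carries one hydrogen atom and one other group. The right-hand side of each member is a single molecule, a cyclopropane whose three-membered ring consists of C2, C5 and C7. Two bonds form, C2-C5 and C2-C7, so that C2, with its two fluorine atoms, becomes the ring member joining C5 and C7. C5-C7 drops to a single bond. Every atom of the left-hand side stands in the product. The one group changed is the other group on C7: a fluorine atom in the fluoro member, and in the 3-furyl member a furan ring, bonded through a ring carbon that is one atom removed from the ring oxygen. On each side this group sits directly on an atom whose bonds change: on an alkene carbon on the left-hand side, on a carbon of the three-membered ring on the right-hand side.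

The four reaction energies are electronic energies, computed at B3LYP-D3(BJ)/def2-SVP; either member's reaction energy is a difference between the separate, relaxed molecules of the two sides: right-hand side less left-hand side; reactants and products keep their gas-phase structures, and the solvent model is applied to these in a single-point calculation; which member has the lower, that is the more negative, reaction energy is said only for differences above 1.0 kcal/mol. The fluoro member has a reaction energy of -49.2 kcal/mol in the gas phase, the 3-furyl member one of -54.0 kcal/mol: the 3-furyl member is lower in reaction energy by 4.8 kcal/mol. In a conductor-like polarizable continuum model of toluene the fluoro member shows a reaction energy of -49.1 kcal/mol, the 3-furyl member one of -53.5 kcal/mol: the 3-furyl member is lower in reaction energy by 4.4 kcal/mol. The difference, the 3-furyl member's reaction energy less the fluoro member's, is what a formal exchange would cost or give: the 3-furyl member's reaction forwards together with the fluoro member's backwards. The fluoro member's reaction energy shifts by +0.1 kcal/mol between the gas phase and the conductor-like model of toluene; the 3-furyl member's shifts by +0.5 kcal/mol; the difference reads -4.8 kcal/mol in the gas phase and -4.4 kcal/mol in the conductor-like model of toluene and so changes by 0.4 kcal/mol. For this class the count runs over 108 pairs, which draw on 79 reactions: a pair's difference changes by a median of 0.1 kcal/mol, against 0.3 kcal/mol for a reaction energy alone, both as sizes; in eight pairs out of ten the change is 0.3 kcal/mol or less; for the 67 pairs that can be ranked in the gas phase, the ranking in the conductor-like model of toluene is the same in 66, reversed in none and too close to call in 1; the pairs counted for the class include this pair. For one more pair from the class, take the difference in the conductor-like model of toluene to be its value in the gas phase: within 0.3 kcal/mol of that value eight times out of ten; the ranking is kept in 66 of 67 ranked pairs; for a single reaction energy the median shift is 0.3 kcal/mol: at least twice a difference's 0.1 kcal/mol; what is measured is the change of medium, not the error of the continuum model. The rule, applied to this pair, misses by 0.4 kcal/mol, outside the 0.3 kcal/mol allowed; the 3-furyl member stays the lower member, in the gas phase and in the conductor-like model of toluene.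

How often such an estimate holds was counted on some computed cases of the class; for further cases it may hold less often.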